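How high is the barrier of this step, when one saddle point seems to come with several different numbers?

Let us take it patiently, starting from the drawing: `CC(C)(C)/[CH:2]=[N+:6](/C)[O-:8].O=[N+]([O-])[CH:7]=[CH2:5]>>CC(C)(C)[C@@H:2]1[N:6](C)[O:8][C@@H:7]([N+](=O)[O-])[CH2:5]1`

Look at what sits on the reacting atoms. C2 carries a tert-butyl group and one hydrogen. N6, next to it, carries a methyl group and the formal positive charge, and O8 on N6 carries the formal negative charge. In the other molecule, C7 bears the nitro group and C5 is the methylene end. Two bonds form, C2-C5 and O8-C7. C2-N6 drops to a single bond, and so does C5-C7. The product is a five-membered ring of C2, N6, O8, C7 and C5.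

The step drawn here, read from left to right, is a 1,3-dipolar cycloaddition of a nitrone to an alkene.

From the structures alone, what might one guess? The forecaster reasoned that the nitro group would lower the empty orbital of the alkene. It expected the barrier to come out beneath that of an unactivated alkene. It thought that the tert-butyl group would make the nitrone less nucleophilic at carbon. For the overall energy, the forecaster reasoned that two pi bonds would become two sigma bonds in a new ring. It expected the lost conjugation of the nitro group and the tert-butyl group on the ring to reduce that gain.

Now we need a convention. One comes before any energy: unless something else is named, barriers are counted from the separated molecules and given in electronic energy, in the gas phase, at ωB97M-V/def2-TZVP//B3LYP-D3(BJ)/def2-SVP.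

The calculation finds a 10.3 kcal/mol barrier above the separated molecules, in electronic energy at ωB97M-V/def2-TZVP//B3LYP-D3(BJ)/def2-SVP in the gas phase.

The blind forecast of 11.0 kcal/mol for the barrier in electronic energy above the separated molecules at ωB97M-V/def2-TZVP//B3LYP-D3(BJ)/def2-SVP in the gas phase lies 0.7 kcal/mol over the calculated value and counts as a hit.

Every barrier from here on belongs to that same saddle point, and only the kind of energy changes. Zero-point energy is the vibrational energy that a molecule keeps even at absolute zero. That term brings us to an 11.8 kcal/mol barrier above the separated molecules, in electronic energy with zero-point energy at ωB97M-V/def2-TZVP//B3LYP-D3(BJ)/def2-SVP in the gas phase. The next rung of the ladder is an 11.2 kcal/mol barrier above the separated molecules, in enthalpy at ωB97M-V/def2-TZVP//B3LYP-D3(BJ)/def2-SVP in the gas phase. Then comes a 24.9 kcal/mol barrier above the separated molecules, in free energy (harmonic, 1 atm) at ωB97M-V/def2-TZVP//B3LYP-D3(BJ)/def2-SVP in the gas phase. The treatment of low modes is the next choice, and it brings a 25.6 kcal/mol barrier above the separated molecules, in free energy (low modes after Grimme, 1 atm) at ωB97M-V/def2-TZVP//B3LYP-D3(BJ)/def2-SVP in the gas phase. The standard state is the final choice, and it brings a 23.0 kcal/mol barrier above the separated molecules, in free energy (harmonic, 1 M) at ωB97M-V/def2-TZVP//B3LYP-D3(BJ)/def2-SVP in the gas phase. Its partner with the low-mode treatment is a 23.7 kcal/mol barrier above the separated molecules, in free energy (low modes after Grimme, 1 M) at ωB97M-V/def2-TZVP//B3LYP-D3(BJ)/def2-SVP in the gas phase.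

That leaves the question of where the step leads. The path closes with a -31.5 kcal/mol reaction energy between the minima at the two ends of the path, in electronic energy at ωB97M-V/def2-TZVP//B3LYP-D3(BJ)/def2-SVP in the gas phase. Beside it stands a -25.4 kcal/mol reaction energy between the minima at the two ends of the path, in electronic energy at B3LYP-D3(BJ)/def2-SVP in the gas phase. The final figure is a -37.5 kcal/mol reaction energy between the separate, relaxed molecules of the two sides, in electronic energy at ωB97M-V/def2-TZVP//B3LYP-D3(BJ)/def2-SVP in the gas phase.

The blind forecast of -30.0 kcal/mol for the reaction energy in electronic energy between the separate, relaxed molecules of the two sides at ωB97M-V/def2-TZVP//B3LYP-D3(BJ)/def2-SVP in the gas phase lies 7.5 kcal/mol over the calculated value.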